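`O=[C:8]=[CH:6]Br.COC(C[CH:1]=[O:3])OC>>COC(C[C@@H:1]1[C@@H:6](Br)[C:8](=O)[O:3]1)OC`

`O=[C:8]=[CH:6]Cl.COC(C[CH:1]=[O:3])OC>>COC(C[C@@H:1]1[C@@H:6](Cl)[C:8](=O)[O:3]1)OC`

The pair shown is made of two reactions of a single class: from left to right as drawn, a [2+2] cycloaddition of a ketene with a carbonyl compound to a beta-lactone each time.

One change separates the two drawings: the group on C6 is a bromine atom in the bromo member and a chlorine atom in the chloro member. Left-hand side of each, two separate molecules. One is the ketene, with C6 doubly bonded to C8 and C8 doubly bonded to its own oxygen. The other is the aldehyde, the same molecule in both members: C1 and O3 are its carbonyl, and its chain ends in a carbon with two methoxy groups. Right-hand side of each, one molecule, the beta-lactone. Its ring is four-membered. C1, C6, C8 and O3 make up that ring, and C8 is the lactone carbonyl carbon. New on the right are C6-C1 and C8-O3, two bonds that join the ketene to the aldehyde. C6-C8 drops to a single bond. C1-O3 drops to a single bond as well. The changed group sits directly on C6 on both sides, so it is on an atom whose bonds change: on the left a ketene end carbon, on the right a ring carbon bonded to C1 and C8.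

Only the level changes; the reaction energies stay electronic and in the gas phase; either member's reaction energy is a difference between the separate, relaxed molecules of the two sides: right-hand side less left-hand side; structures are not part of the comparison: reactants and products are those optimised at B3LYP-D3(BJ)/def2-SVP for both levels; lower means further towards the negative; at 1.0 kcal/mol or less apart, two reaction energies are too close to call.

At B3LYP/def2-SVP, -32.5 kcal/mol is computed as the reaction energy of the bromo member, -33.9 kcal/mol as that of the chloro member; the chloro member's reaction energy is the lower of the two, by 1.4 kcal/mol.

The reaction energies at B3LYP-D3(BJ)/def2-SVP are -38.9 kcal/mol (the bromo member) and -39.8 kcal/mol (the chloro member), 0.9 kcal/mol from each other: no lower member is named.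

On paper, the chloro member's reaction forwards and the bromo member's backwards add up to an exchange, whose energy is the chloro member's reaction energy less the bromo member's.

Between B3LYP/def2-SVP and B3LYP-D3(BJ)/def2-SVP the shifts in reaction energy are -6.4 kcal/mol for the bromo member, -5.9 kcal/mol for the chloro member; the difference was -1.4 kcal/mol and becomes -0.9 kcal/mol: a change of 0.5 kcal/mol.

For 461 pairs from 357 reactions of the class, a reaction energy shifts by 5.4 kcal/mol in the median, a difference by 0.9 kcal/mol (sizes only); eight in ten differences change by 1.5 kcal/mol at most; a lower member can be named at B3LYP/def2-SVP in 396 pairs: at B3LYP-D3(BJ)/def2-SVP the same member is lower in 379, the other in none, and the call is too close in 17; that count includes this pair.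

Given a further pair from this class, estimate the difference at B3LYP-D3(BJ)/def2-SVP by the one at B3LYP/def2-SVP; eight times out of ten the two lie within 1.5 kcal/mol; the lower member stays the lower in 379 of 396 pairs that can be ranked; the 0.9 kcal/mol of a difference compares with 5.4 kcal/mol for a reaction energy on its own: at least double; agreement between the two settings is counted; the accuracy of either level is a separate matter.

Held against that rule, this pair's difference changes by 0.5 kcal/mol, within the rule's 1.5 kcal/mol; the ranking that can be given at B3LYP/def2-SVP, with the chloro member lower, is too close to call at B3LYP-D3(BJ)/def2-SVP.

How often such an estimate holds was counted on some computed cases of the class; for further cases it may hold less often.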